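Which bonds have to be made and broken in `CC(=O)N(C)[C:8](/[CH:4]=[CH:2]\[CH:9]=[CH2:1])=[CH:11]/[CH:10]=[CH2:5]>>CC(=O)N(C)[C:8]1=[CH:4]/[CH:2]=[CH:9]\[CH2:1][CH2:5]/[CH:10]=[CH:11]\1`? C1-C5 forms, and no bond is drawn as broken. C1 and C5 are the two methylene ends of the chain, and their joining closes a ring. The product carries an eight-membered ring. The double bonds have to shift as well. C9-C2, C4-C8 and C11-C10 each rise to a double bond. C1-C9, C2-C4, C8-C11 and C10-C5 each drop to a single bond. The amide nitrogen stays on C8.

The step drawn here, read from left to right, is an 8 pi electrocyclic ring closure of an octatetraene.

The barrier is counted from the lowest conformer of the tetraene; the reactant end of the computed path is a coiled form of the chain that lies above that conformer, so the small height over that end is not the barrier of the reaction.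

A sceptic now has to ask what "the barrier" refers to. How high is the saddle point, and above what? Which kind of energy is meant, and at which level? How far does the number move when either choice changes?

Before any height is named, the terms have to be fixed: unless something else is named, an energy here is an electronic energy at ωB97M-V/def2-TZVP on geometries from B3LYP-D3(BJ)/def2-SVP in the gas phase and a barrier is counted from the reactant at its lowest located minimum. On those terms the calculation finds a barrier that comes to 16.0 kcal/mol in electronic energy above the reactant at its lowest located minimum at ωB97M-V/def2-TZVP//B3LYP-D3(BJ)/def2-SVP in the gas phase. That number is a bare electronic energy. What has to be known next is what each further term does to it.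

With the zero-point energy counted, the step shows a barrier that comes to 16.5 kcal/mol in electronic energy with zero-point energy above the reactant at its lowest located minimum at ωB97M-V/def2-TZVP//B3LYP-D3(BJ)/def2-SVP in the gas phase. Enthalpy is the next kind to ask about, and here the step has a barrier that comes to 15.6 kcal/mol in enthalpy above the reactant at its lowest located minimum at ωB97M-V/def2-TZVP//B3LYP-D3(BJ)/def2-SVP in the gas phase. The free energy of activation is the difference in Gibbs free energy between the saddle point and the starting minimum. The harmonic treatment gives a barrier that comes to 17.6 kcal/mol in free energy (harmonic, 1 atm) above the reactant at its lowest located minimum at ωB97M-V/def2-TZVP//B3LYP-D3(BJ)/def2-SVP in the gas phase. What of the low modes? Treating them after Grimme gives a barrier that comes to 17.4 kcal/mol in free energy (low modes after Grimme, 1 atm) above the reactant at its lowest located minimum at ωB97M-V/def2-TZVP//B3LYP-D3(BJ)/def2-SVP in the gas phase. And the standard state? With the other standard state, the harmonic treatment shows a barrier that comes to 17.6 kcal/mol in free energy (harmonic, 1 M) above the reactant at its lowest located minimum at ωB97M-V/def2-TZVP//B3LYP-D3(BJ)/def2-SVP in the gas phase. The treatment after Grimme, in that standard state, shows a barrier that comes to 17.4 kcal/mol in free energy (low modes after Grimme, 1 M) above the reactant at its lowest located minimum at ωB97M-V/def2-TZVP//B3LYP-D3(BJ)/def2-SVP in the gas phase.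

Now hold the geometries still and ask what other levels give. With the saddle point and the minima on both sides kept as optimised at B3LYP-D3(BJ)/def2-SVP, the barrier in electronic energy above the reactant at its lowest located minimum in the gas phase comes to 10.8 kcal/mol at B3LYP-D3(BJ)/def2-SVP, 10.6 kcal/mol at B3LYP-D3(BJ)/6-31G(d), 15.7 kcal/mol at M06-2X/def2-TZVP, 11.1 kcal/mol at PBE0-D3(BJ)/def2-TZVP and 16.0 kcal/mol at ωB97M-V/def2-TZVP. Each can then be set against the level of the geometries. To begin with, going from B3LYP-D3(BJ)/def2-SVP to B3LYP-D3(BJ)/6-31G(d)//B3LYP-D3(BJ)/def2-SVP, in electronic energy in the gas phase, moves the barrier, counted from the reactant at its lowest located minimum, by 0.2 kcal/mol: the two values count as about the same. Next, going from B3LYP-D3(BJ)/def2-SVP to M06-2X/def2-TZVP//B3LYP-D3(BJ)/def2-SVP, in electronic energy in the gas phase, raises the barrier, counted from the reactant at its lowest located minimum, by 4.9 kcal/mol. Last, going from B3LYP-D3(BJ)/def2-SVP to PBE0-D3(BJ)/def2-TZVP//B3LYP-D3(BJ)/def2-SVP, in electronic energy in the gas phase, moves the barrier, counted from the reactant at its lowest located minimum, by 0.3 kcal/mol: the two values count as about the same.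

Where does the step lead? The step has a -22.5 kcal/mol reaction energy in electronic energy between the minima at the two ends of the path at B3LYP-D3(BJ)/def2-SVP in the gas phase. The step shows a -24.9 kcal/mol reaction energy in electronic energy between the minima at the two ends of the path at ωB97M-V/def2-TZVP//B3LYP-D3(BJ)/def2-SVP in the gas phase.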